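We put the step on the board: `[H]/N=[C:7](/C)[CH:1](N)/[C:3](O)=[CH:9]\C>>[H]/N=[C:7](/C)[CH:9](C)/[C:3](O)=[CH:1]\N`.

The forecaster thought of a shift of the imidoyl carbon C7 from C1 to C9 across the three-carbon unit. Let us read the drawing ourselves for a moment. C7 carries a methyl group and a doubly bonded nitrogen. In the reactant C7 is bonded to C1, which is saturated and bears the amino group. C3 bears the hydroxyl group, and C3 and C9 share the double bond. In the product C7 is bonded to C9, which bears the methyl group, and the amino group stands on a doubly bonded carbon. So C1-C7 breaks, C7-C9 forms, C3-C9 drops to a single bond and C1-C3 rises to a double bond.

What would such a shift cost? The forecaster reasoned that a thermal shift of a simple alkyl group would be very costly. It reasoned that an imidoyl group would be a special case. The forecaster argued that the nitrogen lone pair and the carbon-nitrogen pi system should let C7 bridge both ends in a cyclic arrangement. The forecaster expected the fragment left behind to have strong cationic allyl character, stabilised by the amino group on C1 and the hydroxyl group on C3, though it was probably mistaken about the hydroxyl group, which stands on the middle carbon and cannot take up the charge by conjugation. The forecaster expected the migrating imidoyl group to carry the complementary anionic character on carbon, stabilised by its nitrogen. The forecaster concluded that stabilisation at both ends should bring the barrier under the regime of the alkyl shift. The forecaster judged that both partial bonds would be long, with C1-C7 somewhat shorter than C7-C9, because the amino-bearing C1 should retain electron density. The forecaster expected push-pull conjugation between the amino group and the enol to favour the product, mistaking two pi donors for a donor and an acceptor, but it judged the geometry to be central.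

Now we turn to the optimised saddle point, which has a single imaginary frequency of 573i cm-1. Of the stretching of the two forming and breaking bonds in the imaginary mode, C7-C9 makes up 57%. The reacting atoms C1, C3, C9 and C7 form a ring of four atoms here.

We start from the bond that is lost. The breaking bond begins with C1-C7 measuring 1.54 Å at the reactant end of the path, and the saddle point has C1-C7 measuring 2.33 Å at the transition state. The forecast of 2.08 Å for C1-C7 came out 0.25 Å too short.

Now the new bond. Its goal is C7-C9 measuring 1.54 Å at the product end of the path, and the saddle point has C7-C9 measuring 2.25 Å at the transition state. The forecast of 2.22 Å for C7-C9 came out 0.03 Å too short, which counts as a hit. Side by side on the board, C7-C9 at the transition state, 2.25 Å, is shorter than C1-C7, 2.33 Å.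

Distances give us one view of this structure, and we would like a second one. For that view, by bond order is meant the Wiberg bond order in the IAO basis, by charge the IAO charge, at B3LYP-D3(BJ)/def2-SVP. The two bonds to the migrating carbon show a C7-C9 bond order of 0.26 at the transition state and a C1-C7 bond order of 0.22. The two bonds inside the three-carbon unit show a C1-C3 bond order of 1.23 and a C3-C9 bond order of 1.21. Let us write the progress of each bond beside its label. C7-C9 has covered 26% of the way to its product bond order, while C1-C7 has covered 77% of the way to its product bond order. On average the two forming and breaking bonds stand at 52% of their change in bond order, and the calculation adds a synchronicity of 0.50 at the transition state.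

What, then, is the look of this saddle point as a whole? The blind forecast that the transition state would be central holds: the saddle point is central. At the transition state, C1-C7 is further along than C7-C9. The path has a single stage, and along the path C1-C7 changes before C7-C9.

Let us also note the charges on the three carbons that trade bonds, each at both points of the path. The migrating carbon begins as C7 with a charge of 0.19 e at the reactant end of the path and arrives as C7 with a charge of 0.25 e at the transition state. The carbon it leaves begins as C1 with a charge of -0.04 e at the reactant end of the path and arrives as C1 with a charge of -0.18 e at the transition state. The carbon it approaches begins as C9 with a charge of -0.22 e at the reactant end of the path and arrives as C9 with a charge of -0.29 e at the transition state. On these charges, the forecast of a cationic allyl fragment and an anionic migrating carbon does not hold.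

That leaves the energies, and we need one convention for them: barriers are counted from the minimum at the reactant end of the path; unless something else is named they are given in electronic energy, in the gas phase, at ωB97M-V/def2-TZVP//B3LYP-D3(BJ)/def2-SVP. The two ends of the path are related by a reaction energy in electronic energy between the minima at the two ends of the path at ωB97M-V/def2-TZVP//B3LYP-D3(BJ)/def2-SVP in the gas phase that comes to -0.7 kcal/mol. The climb to the saddle point comes out as a barrier of 75.9 kcal/mol in electronic energy above the minimum at the reactant end of the path at ωB97M-V/def2-TZVP//B3LYP-D3(BJ)/def2-SVP in the gas phase. The blind forecast of 36.0 kcal/mol for the barrier in electronic energy above the minimum at the reactant end of the path at ωB97M-V/def2-TZVP//B3LYP-D3(BJ)/def2-SVP in the gas phase came out 39.9 kcal/mol too low.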